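The structures of `C[C:2](=[CH2:4])[C:1](F)=[CH2:8].CN(C)C(=O)C[CH:9]=[O:5]>>CN(C)C(=O)C[C@@H:9]1[CH2:4][C:2](C)=[C:1](F)[CH2:8][O:5]1` show which groups stand at the reacting atoms. In the four-carbon unit, C1 carries a fluorine and C2 carries a methyl group, while C4 and C8 are unsubstituted methylene ends. In the second molecule, the carbonyl carbon C9 is attached through a methylene group to the dimethylamide group, and O5 is its carbonyl oxygen. C4-C9 and C8-O5 are the two bonds that form, and they close a six-membered ring in the product. In that ring, C2-C1 rises to a double bond, while C4-C2, C1-C8 and C9-O5 each drop to a single bond. As drawn, from left to right, this step is a hetero-Diels-Alder reaction of a diene with a heterodienophile.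

How high is the barrier of this step, and what does that height depend on? Which kind of energy does the number carry, and from which starting point is it counted? The level is ωB97M-V/def2-TZVP//B3LYP-D3(BJ)/def2-SVP in the gas phase, the energies are given in electronic energy and a barrier is counted from the separated molecules, unless something else is named. On that convention, the step has a barrier of 24.7 kcal/mol in electronic energy above the separated molecules at ωB97M-V/def2-TZVP//B3LYP-D3(BJ)/def2-SVP in the gas phase.

Zero-point energy is the vibrational energy that a molecule retains even in its lowest vibrational state. With this term included, the step shows a barrier of 26.3 kcal/mol in electronic energy with zero-point energy above the separated molecules at ωB97M-V/def2-TZVP//B3LYP-D3(BJ)/def2-SVP in the gas phase. The next kind of energy is enthalpy, which gives a barrier of 25.6 kcal/mol in enthalpy above the separated molecules at ωB97M-V/def2-TZVP//B3LYP-D3(BJ)/def2-SVP in the gas phase. Passing to free energy, the calculation arrives at a barrier of 39.8 kcal/mol in free energy (harmonic, 1 atm) above the separated molecules at ωB97M-V/def2-TZVP//B3LYP-D3(BJ)/def2-SVP in the gas phase. The treatment of the low modes is the next setting, and it gives a barrier of 40.5 kcal/mol in free energy (low modes after Grimme, 1 atm) above the separated molecules at ωB97M-V/def2-TZVP//B3LYP-D3(BJ)/def2-SVP in the gas phase. The standard state comes last, with a barrier of 37.9 kcal/mol in free energy (harmonic, 1 M) above the separated molecules at ωB97M-V/def2-TZVP//B3LYP-D3(BJ)/def2-SVP in the gas phase, beside a barrier of 38.6 kcal/mol in free energy (low modes after Grimme, 1 M) above the separated molecules at ωB97M-V/def2-TZVP//B3LYP-D3(BJ)/def2-SVP in the gas phase.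

From where, then, is the barrier counted? The two partners also form a complex, and this minimum offers a second starting point. Measured from it, the step has a barrier of 27.8 kcal/mol in electronic energy above the complex of the two partners at ωB97M-V/def2-TZVP//B3LYP-D3(BJ)/def2-SVP in the gas phase. With free energy and the complex as the zero, the step has a barrier of 31.2 kcal/mol in free energy (harmonic, 1 atm) above the complex of the two partners at ωB97M-V/def2-TZVP//B3LYP-D3(BJ)/def2-SVP in the gas phase, beside a barrier of 30.3 kcal/mol in free energy (low modes after Grimme, 1 atm) above the complex of the two partners at ωB97M-V/def2-TZVP//B3LYP-D3(BJ)/def2-SVP in the gas phase. Counted from the complex of the two partners the barrier in electronic energy at B3LYP-D3(BJ)/def2-SVP in the gas phase is 5.8 kcal/mol higher than counted from the separated molecules. The depth of the complex is no sharp number here: in a double-zeta basis close partners borrow each other's basis functions, and that lowers both the complex and the transition state by a few kcal/mol against the separated molecules.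

The step has a reaction energy of -22.5 kcal/mol in electronic energy between the minima at the two ends of the path at B3LYP-D3(BJ)/def2-SVP in the gas phase. The path shows a reaction energy of -24.5 kcal/mol in electronic energy between the minima at the two ends of the path at ωB97M-V/def2-TZVP//B3LYP-D3(BJ)/def2-SVP in the gas phase.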